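Look at the alkyne first, class: `c1ccc([C:2]#[CH:6])nc1`. C2 carries the pyridine ring, joined through the ring carbon next to the ring nitrogen, and C6 carries just a hydrogen. Now the other partner, `[CH2:1]=[S+:5][O-:9]`. C1 is a bare methylene end, S5 stands in the middle with a formal plus charge, and O9 sits at the far end with a formal minus charge. Nothing else is attached to these three atoms apart from the hydrogens on C1. Here is the whole step as drawn: `[CH2:1]=[S+:5][O-:9].c1ccc([C:2]#[CH:6])nc1>>c1ccc([C:2]2=[CH:6][O:9][S:5][CH2:1]2)nc1`.

The step drawn here, read from left to right, is a 1,3-dipolar cycloaddition of a sulfine (a thiocarbonyl oxide) to an alkyne.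

Which bonds must form? Read the labels and you see two. C1-C2 forms between the methylene end and the alkyne carbon that bears the pyridine ring. O9-C6 forms between the oxygen and the alkyne carbon that bears the hydrogen. C1-S5 drops to a single bond. In the product, C2-C6 is drawn as a double bond, and C1, C2, C6, O9 and S5 make up a ring of five atoms, with the pyridine ring still on C2.

At the saddle point the reacting atoms form a ring of five atoms. That saddle point and the minima on both sides were optimised at B3LYP-D3(BJ)/def2-SVP, and every other level here is a single point on those geometries. Two questions are open. How high is the barrier, and what does each level make of it?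

For the energies that come now, the level is B3LYP-D3(BJ)/def2-SVP in the gas phase and the energies are given in electronic energy, unless something else is named; a barrier is counted from the separated molecules. The calculation gives a barrier in electronic energy above the separated molecules at B3LYP-D3(BJ)/def2-SVP in the gas phase that comes to 9.9 kcal/mol. What do the other levels say? Your next entry is a barrier in electronic energy above the separated molecules at B3LYP/def2-SVP//B3LYP-D3(BJ)/def2-SVP in the gas phase that comes to 16.5 kcal/mol. Another level with that basis set yields a barrier in electronic energy above the separated molecules at PBE0-D3(BJ)/def2-SVP//B3LYP-D3(BJ)/def2-SVP in the gas phase that comes to 9.1 kcal/mol. Two levels remain, each with a basis set of its own. One brings a barrier in electronic energy above the separated molecules at M06-2X/6-311+G(d,p)//B3LYP-D3(BJ)/def2-SVP in the gas phase that comes to 14.7 kcal/mol. The other brings a barrier in electronic energy above the separated molecules at ωB97X-D/def2-TZVP//B3LYP-D3(BJ)/def2-SVP in the gas phase that comes to 22.7 kcal/mol.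

Now the two ends of the step, in the same order of levels. You start from a -70.5 kcal/mol reaction energy in electronic energy between the separate, relaxed molecules of the two sides at B3LYP-D3(BJ)/def2-SVP in the gas phase. Next stands a -64.5 kcal/mol reaction energy in electronic energy between the separate, relaxed molecules of the two sides at B3LYP/def2-SVP//B3LYP-D3(BJ)/def2-SVP in the gas phase, and beside it a -78.1 kcal/mol reaction energy in electronic energy between the separate, relaxed molecules of the two sides at PBE0-D3(BJ)/def2-SVP//B3LYP-D3(BJ)/def2-SVP in the gas phase. You then find a -67.0 kcal/mol reaction energy in electronic energy between the separate, relaxed molecules of the two sides at M06-2X/6-311+G(d,p)//B3LYP-D3(BJ)/def2-SVP in the gas phase, and with it a -54.8 kcal/mol reaction energy in electronic energy between the separate, relaxed molecules of the two sides at ωB97X-D/def2-TZVP//B3LYP-D3(BJ)/def2-SVP in the gas phase.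

Back to the barrier, then, and to the distance of each level from the geometry's own. What does the dispersion term do? At B3LYP-D3(BJ)/def2-SVP, in electronic energy, the D3(BJ) dispersion term lowers the barrier, counted from the separated molecules, by 6.6 kcal/mol. And the second level with that basis set? Going from B3LYP-D3(BJ)/def2-SVP to PBE0-D3(BJ)/def2-SVP//B3LYP-D3(BJ)/def2-SVP, in electronic energy in the gas phase, moves the barrier, counted from the separated molecules, by 0.8 kcal/mol, which counts as about the same. What about the two levels with other basis sets? Take them one at a time. Going from B3LYP-D3(BJ)/def2-SVP to M06-2X/6-311+G(d,p)//B3LYP-D3(BJ)/def2-SVP, in electronic energy in the gas phase, raises the barrier, counted from the separated molecules, by 4.8 kcal/mol. Going from B3LYP-D3(BJ)/def2-SVP to ωB97X-D/def2-TZVP//B3LYP-D3(BJ)/def2-SVP, in electronic energy in the gas phase, raises the barrier, counted from the separated molecules, by 12.8 kcal/mol.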